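`CN(C)C(=O)[C@@H:5]([CH3:6])[S@@:3](C)=[O:9]`

Which bonds change when this sulfoxide splits into two molecules, and what does each reacting atom bear in the products?

C5 of the reactant carries one hydrogen, the carbonyl carbon of a dimethylamide group, the sulfinyl sulfur S3 and the methyl carbon C6, and H6 is one of the three hydrogens on C6: `CN(C)C(=O)[C@@H:5]([CH3:6])[S@@:3](C)=[O:9]>>CN(C)C(=O)[CH:5]=[CH2:6].C[S:3][OH:9]`. The step drawn here, read from left to right, is a sulfoxide syn elimination.

The reactant is a single molecule, a propanamide chain whose amide nitrogen bears two methyl groups. The carbonyl carbon is joined directly to C5, so C5 stands alpha to the amide carbonyl and C6 stands beta to it. S3 bears three groups as drawn: a methyl group, the oxygen O9 and C5. O9 is drawn with a double bond to S3 and carries no hydrogen. C5 and S3 are both drawn with a defined configuration, and no atom of the reactant carries a formal charge.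

Five bonds change between the named atoms. Two bonds break: H6-C6 and C5-S3. One bond forms: H6-O9. C6-C5, a single bond in the reactant, rises to a double bond, and S3-O9 drops from a double bond to a single bond.

The products are two molecules. One is `[CH2:6]=[CH:5]C(=O)N(C)C`, the dimethylamide of acrylic acid, with C5 still bearing its hydrogen and the amide carbonyl, and with C6 now a methylene end. The other is `C[S:3][OH:9]`, methanesulfenic acid, in which S3 bears its methyl group and a single bond to O9, and O9 now bears the former H6.

Counted from the reactant at its lowest located minimum; in this class one molecule passes through the saddle point; all at B3LYP-D3(BJ)/def2-SVP in the gas phase, the geometries and harmonic frequencies too. Added here is the change in zero-point energy, the energy that a molecule's vibrations keep even at absolute zero. A correction of -4.2 kcal/mol leads from 25.4 kcal/mol in electronic energy to 21.2 kcal/mol with zero-point energy. In the 66 reactions counted for this class the median correction is -4.0 kcal/mol, four in five from -4.3 kcal/mol to -3.6 kcal/mol. A margin of 0.4 kcal/mol around the electronic barrier less 4.0 kcal/mol took in at least four in five of these reactions: keep it for a further reaction. 25.4 kcal/mol less 4.0 kcal/mol leaves 21.4 kcal/mol; computed: 21.2 kcal/mol; the gap, 0.2 kcal/mol, lies inside the margin. This step's electronic barrier is better taken from ωB97M-V/def2-TZVP, which on the same geometries gives 37.3 kcal/mol.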